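What has to be made and what has to be broken, bond by bond, in `N#Cc1cccc([N:5]=[N+:3]=[N-:2])c1.FC(F)(F)C[C:9]#[CH:4]>>N#Cc1cccc(-[n:5]2[n:3][n:2][cH:4][c:9]2CC(F)(F)F)c1`? Two bonds form: N5-C9 and N2-C4. The drawing marks no bond as broken outright. C9-C4 stands triple in the alkyne and as a ring bond in the product; N5-N3 and N3-N2 stand double in the azide and as ring bonds in the product. N5 carries the aryl ring with its cyano group, C9 carries the methylene group with the trifluoromethyl group on it, and C4 carries a hydrogen. The product holds a five-membered ring of N5, N3, N2, C4 and C9. The step drawn here, read from left to right, is a 1,3-dipolar cycloaddition of an azide to an alkyne.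

A sceptic asks next where any energy for this step comes from. The saddle point and the minima on both sides were optimised at B3LYP-D3(BJ)/def2-SVP, and every other level here is a single point on those geometries. What, then, does a change of level do to the barrier of this one saddle point? In which direction does each level shift it, and by how much? And what is the barrier at each level? Unless something else is named, an energy here is an electronic energy at B3LYP-D3(BJ)/def2-SVP in the gas phase and a barrier is counted from the separated molecules.

Begin with the two levels that keep the basis set of the geometry's own level and differ from it in the functional. Set against B3LYP-D3(BJ)/def2-SVP, B3LYP/def2-SVP//B3LYP-D3(BJ)/def2-SVP raises the barrier, counted from the separated molecules, by 7.3 kcal/mol; both barriers are in electronic energy in the gas phase. The second of these brings its own answer: set against B3LYP-D3(BJ)/def2-SVP, PBE0-D3(BJ)/def2-SVP//B3LYP-D3(BJ)/def2-SVP moves the barrier, counted from the separated molecules, by 0.4 kcal/mol: the two values count as about the same; both barriers are in electronic energy in the gas phase. Then comes the level that keeps the functional and differs in the basis set: set against B3LYP-D3(BJ)/def2-SVP, B3LYP-D3(BJ)/6-31G(d)//B3LYP-D3(BJ)/def2-SVP lowers the barrier, counted from the separated molecules, by 1.7 kcal/mol; both barriers are in electronic energy in the gas phase.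

A shift tells how far, and it leaves open from what value. Where do the barriers themselves stand? The geometry's own level carries a 13.4 kcal/mol barrier in electronic energy above the separated molecules at B3LYP-D3(BJ)/def2-SVP in the gas phase. The first single point carries a 20.7 kcal/mol barrier in electronic energy above the separated molecules at B3LYP/def2-SVP//B3LYP-D3(BJ)/def2-SVP in the gas phase. The second has a 13.8 kcal/mol barrier in electronic energy above the separated molecules at PBE0-D3(BJ)/def2-SVP//B3LYP-D3(BJ)/def2-SVP in the gas phase. The third, with its other basis set, has an 11.7 kcal/mol barrier in electronic energy above the separated molecules at B3LYP-D3(BJ)/6-31G(d)//B3LYP-D3(BJ)/def2-SVP in the gas phase.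

One question remains: what does each level say about the two ends of the step, the separated reactants and the finished ring? The geometry's own level carries a reaction energy of -71.3 kcal/mol in electronic energy between the separate, relaxed molecules of the two sides at B3LYP-D3(BJ)/def2-SVP in the gas phase. The first single point has a reaction energy of -63.8 kcal/mol in electronic energy between the separate, relaxed molecules of the two sides at B3LYP/def2-SVP//B3LYP-D3(BJ)/def2-SVP in the gas phase. Next comes a reaction energy of -80.0 kcal/mol in electronic energy between the separate, relaxed molecules of the two sides at PBE0-D3(BJ)/def2-SVP//B3LYP-D3(BJ)/def2-SVP in the gas phase. The third single point closes the series with a reaction energy of -73.9 kcal/mol in electronic energy between the separate, relaxed molecules of the two sides at B3LYP-D3(BJ)/6-31G(d)//B3LYP-D3(BJ)/def2-SVP in the gas phase.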